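`O=[C:3]=[CH:4]Br.C[CH:2]=[O:7]`

On the structures as drawn, C4 of `O=[C:3]=[CH:4]Br` carries a bromine atom and a hydrogen atom and is doubly bonded to C3. C3 stands between C4 and a doubly bonded oxygen atom and carries no other group; that oxygen atom bears no label, and no bond to it is among those that change. In the other molecule, `C[CH:2]=[O:7]`, C2 carries a methyl group and a hydrogen atom and is doubly bonded to O7, which bears no substituent. The bromine atom and the methyl group therefore each sit directly on a carbon atom that gains a new bond, and no group sits on C3 or O7 apart from the unlabelled oxygen atom on C3.

The equation `O=[C:3]=[CH:4]Br.C[CH:2]=[O:7]>>C[C@@H:2]1[C@@H:4](Br)[C:3](=O)[O:7]1` joins these two molecules into one, and every atom of both appears in the product. C4-C2 forms, linking the bromine-bearing carbon to the methyl-bearing carbon, and C3-O7 forms, linking the carbon of the unlabelled oxygen atom to the aldehyde oxygen. In the same equation, C4-C3 drops to a single bond and C2-O7 drops to a single bond.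

The product is a four-membered ring of three carbon atoms and one oxygen atom. In `C[C@@H:2]1[C@@H:4](Br)[C:3](=O)[O:7]1`, the ring runs from C2 to C4, on to C3, on to O7 and back to C2. The bromine atom and its hydrogen atom remain on C4, and the methyl group and its hydrogen atom remain on C2, so these two groups stand on neighbouring ring carbons. C3 retains its doubly bonded oxygen atom, which lies outside the ring, and O7 is the ring oxygen. C2 and C4 are both drawn as stereocentres with a defined configuration.

30 reactions that we have computed ourselves make up a card of this reaction's class: each, as drawn, a [2+2] cycloaddition of a ketene with a carbonyl compound to a beta-lactone, each with a path that joins its two ends; all of them pair a monosubstituted ketene with an aliphatic aldehyde, and have 7 to 9 non-hydrogen atoms in all. A barrier counts from the separated molecules; all energies are electronic, at ωB97M-V/def2-TZVP//B3LYP-D3(BJ)/def2-SVP in the gas phase. From 11.7 kcal/mol to 23.1 kcal/mol run the middle eight tenths of the card's barriers; the median of all is 18.2 kcal/mol. Tried on its own members, each left out in turn, the median of the others misses the calculated barrier by 3.0 kcal/mol on the mean; 50% of these estimates lie within two kcal/mol. Left out in its turn, this reaction is given 18.2 kcal/mol. The calculation gives a barrier of 18.3 kcal/mol. This barrier lies inside the span in which eight of ten of the card's barriers lie. At 0.1 kcal/mol too low, the estimate's miss is smaller than the card's mean error of 3.0 kcal/mol. At the saddle point, C4-C2 measures 2.32 Å to 2.46 Å in eight of ten of the card's reactions, 2.39 Å by the card's estimate and 2.41 Å in the calculation; C3-O7 measures 1.59 Å to 1.80 Å in eight of ten of the card's reactions, 1.75 Å by the card's estimate and 1.67 Å in the calculation. The saddle point is early, judged by how far the bond changes have come.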